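This case can be opened through the frontier orbital energies of the two molecules in the step `CS(=O)(=O)[N:2]=[N+:1]=[N-:8].CO/[CH:3]=[CH:5]/[N+](=O)[O-]>>CO[C@H:3]1[N:8]=[N:1][N:2](S(C)(=O)=O)[C@@H:5]1[N+](=O)[O-]`. The step drawn here, read from left to right, is a 1,3-dipolar cycloaddition of an azide to an alkene. Partner A is `CS(=O)(=O)[N:2]=[N+:1]=[N-:8]`, which bears N1, N2 and N8, and partner B is `CO/[CH:3]=[CH:5]/[N+](=O)[O-]`, which bears C3 and C5. For partner A, the calculation places the HOMO of partner A at -8.2 eV at B3LYP-D3(BJ)/def2-SVP and the LUMO of partner A at -2.1 eV at B3LYP-D3(BJ)/def2-SVP. Partner B has the HOMO of partner B at -7.6 eV at B3LYP-D3(BJ)/def2-SVP and the LUMO of partner B at -2.1 eV at B3LYP-D3(BJ)/def2-SVP. Which occupied orbital and which empty orbital lie nearest each other across the pair? The gap from the HOMO of partner A to the LUMO of partner B at B3LYP-D3(BJ)/def2-SVP, 6.1 eV, is larger than the gap from the HOMO of partner B to the LUMO of partner A at B3LYP-D3(BJ)/def2-SVP, 5.5 eV.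

The drawing then shows what has to change. N2 carries the methylsulfonyl group, C5 carries the nitro group, and C3 carries the methoxy group. Two bonds form, N2-C5 and N8-C3, and a ring of five atoms closes. C5-C3 drops to a single bond, and N2-N1 drops to a single bond. With different groups at C3 and C5, are the two new bonds alike at the saddle point, and how far has each come?

For the bond orders and charges used here, by bond order is meant the Wiberg bond order in the IAO basis, by charge the IAO charge, at B3LYP-D3(BJ)/def2-SVP. The optimised saddle point has lengths of 2.03 Å for N2-C5 and 2.01 Å for N8-C3 at the transition state. In the same structure, the bond order of N2-C5 at the transition state, 0.40, and that of N8-C3, 0.43, are about the same. Measured against the whole path, N2-C5 has made 39% of its change in bond order at the transition state, and N8-C3 has made 46% of its change in bond order. The bonds already present in the partners appear as N2-N1 with a bond order of 1.36, N1-N8 with a bond order of 2.06 and C5-C3 with a bond order of 1.31. Where does this structure lie between the two ends of the path? The saddle point is central, and the path has a single stage. Which partner gives electrons? Partner B has given up 0.08 e of charge at the transition state, and partner A has taken up 0.08 e of charge at the transition state.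

How high is the climb to this point? For the energies, what follows is electronic energy at PBE0-D3(BJ)/def2-TZVP on geometries from B3LYP-D3(BJ)/def2-SVP in the gas phase, with each barrier counted from the complex of the two partners, wherever nothing else is named. The calculation gives a barrier of 32.2 kcal/mol above the complex of the two partners, in electronic energy at PBE0-D3(BJ)/def2-TZVP//B3LYP-D3(BJ)/def2-SVP in the gas phase. What does it cost to bend each partner into shape? The electronic distortion energy of partner B at B3LYP-D3(BJ)/def2-SVP in the gas phase, 12.7 kcal/mol, is smaller than that of partner A, 33.1 kcal/mol. Where does the step end? Its two minima are separated by a -13.8 kcal/mol reaction energy between the minima at the two ends of the path, in electronic energy at PBE0-D3(BJ)/def2-TZVP//B3LYP-D3(BJ)/def2-SVP in the gas phase.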